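Two bonds have to break in `COC(=O)[C@H]1[C@H](c2ccco2)[C@H:8]2[CH:6]=[CH:2][C@@H:7]1[C:1](=O)[O:4]2>>O=[C:1]=[O:4].COC(=O)[C@H]1[C@H](c2ccco2)[CH:8]=[CH:6][CH:2]=[CH:7]1`, C7-C1 and C8-O4, and no bond has to be made between atoms that start apart. The starting material is built on a ring of six carbons. Going round it from C7, the atoms are C2, C6, C8 and then two unlabelled carbons that close the ring at C7. C2 and C6 share the one double bond of this ring, and each bears a hydrogen. C7 and C8 each bear a hydrogen as well. A two-atom link ties C7 to C8 across the ring: C7 holds the carbonyl carbon C1, C1 holds the oxygen O4, and O4 holds C8. C1 also bears a doubly bonded oxygen that has no label. The unlabelled ring carbon joined to C8 bears a furan ring, attached through the furan carbon beside its oxygen. The unlabelled ring carbon joined to C7 bears a methyl ester group. C1 leaves with both its oxygens as carbon dioxide, in which O4-C1 rises to a double bond. In the remaining carbon ring, C7-C2 and C6-C8 each rise to a double bond and C2-C6 drops to a single bond. C7 and C8 now bear a hydrogen and their two ring neighbours.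

For this reaction's class there is a card (a summary in numbers, counted over reactions of one class), made from 34 reactions that we computed ourselves; as drawn, each is a retro-Diels-Alder loss of carbon dioxide from the bicyclic adduct of a 2-pyrone and an alkene; all of them start from the adduct of 2-pyrone and an (E)-1,2-disubstituted alkene. The level is ωB97M-V/def2-TZVP//B3LYP-D3(BJ)/def2-SVP in the gas phase, the energies are electronic, and a barrier counts from the minimum at the reactant end of the path. From 38.1 kcal/mol to 40.4 kcal/mol run the middle eight tenths of the card's barriers; the median of all is 39.5 kcal/mol. On its own members, one left out at a time, the card's estimate errs by 0.8 kcal/mol on the mean and stays within two kcal/mol for 94% of them. Made without this reaction, the estimate is 39.5 kcal/mol. Computed, this reaction's barrier comes to 38.9 kcal/mol. Of the card's barriers eight in ten fill a range, and this one lies inside it. The estimate stands 0.6 kcal/mol too high, which is smaller than the 0.8 kcal/mol that the card errs by on the mean. At the saddle point, for C7-C1 the card's middle eight tenths run from 1.77 Å to 1.81 Å, the card's estimate is 1.79 Å, the calculated length 1.78 Å; for C8-O4 the card's middle eight tenths run from 2.15 Å to 2.21 Å, the card's estimate is 2.18 Å, the calculated length 2.23 Å.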